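The starting point is this drawing: `CC[C:8]([CH-:6][N+:10](C)(C)[CH2:4][CH:9]=[CH2:7])=[O:5]>>CC[C:8]([C@H:6]([CH2:7][CH:9]=[CH2:4])[N:10](C)C)=[O:5]`. The forecaster reasoned that C6 would attack C7 and that C4-N10 would break in the same motion. The step drawn here, read from left to right, is a [2,3]-sigmatropic rearrangement of an allylic sulfonium or ammonium ylide.

As drawn, C6 carries the formal negative charge and sits between N10, which carries the formal positive charge, and the carbonyl carbon C8. C8 bears O5 and an ethyl group. N10 bears two methyl groups and an allyl chain that runs from C4 through C9 to C7, with the double bond between C9 and C7. On the product side, C7-C6 is a new bond, C4-N10 is lost, C7-C9 drops to a single bond, C9-C4 rises to a double bond, and N10 is a neutral nitrogen.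

The forecaster reasoned that the ketone would spread the ylide charge onto C8 and O5. That should settle the reactant and temper C6 as a nucleophile, and it should push the barrier up somewhat. The forecaster thought the cyclic arrangement would be easy to reach. It judged that the carbonyl stabilization would be partly given up on the way to the transition state. Turning a charge-separated ylide into a neutral amino ketone should release a great deal of energy. The forecaster concluded that the transition state should be early, looking more like the reactant than the product. The forecaster pictured C4-N10 as already stretched at that point. It reasoned that the quaternary nitrogen would leave readily and that the allyl fragment could tolerate partial positive charge. The forecaster expected C7-C6 to be still long, with C6 only beginning to engage C7. The forecaster guessed one distance for each bond and one figure for the barrier.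

How far apart do the reacting atoms stand in the calculation? On the forming side, the optimised structures have a C7-C6 distance of 1.54 Å at the product end of the path and a C7-C6 distance of 2.81 Å at the transition state. The forecast of 2.35 Å for C7-C6 was 0.46 Å too short. The bond being broken shows a C4-N10 distance of 1.55 Å at the reactant end of the path and then a C4-N10 distance of 2.08 Å at the transition state. The forecast of 2.15 Å for C4-N10 was 0.07 Å too long, which counts as a hit.

Distances give only part of the look of the saddle point. For the next figures, by bond order is meant the Wiberg bond order in the IAO basis, by charge the IAO charge, at B3LYP-D3(BJ)/def2-SVP. The two drawn changes show C7-C6 with a bond order of 0.16 at the transition state and C4-N10 with a bond order of 0.40. The allyl chain shows C9-C4 with a bond order of 1.32 beside C7-C9 with a bond order of 1.66. The ketone end shows C6-C8 with a bond order of 1.26 beside C8-O5 with a bond order of 1.59. A look at the charges finds -0.37 e on C6 at the reactant end of the path and then -0.23 e on C6 at the transition state. The second atom to check shows 0.09 e on N10 at the reactant end of the path and then 0.00 e on N10 at the transition state.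

How far has each bond come? C7-C6 stands at 15% of its change in bond order. C4-N10 stands at 54% of its change in bond order. Along the path C4-N10 changes before C7-C6, and the path runs in two stages through a single transition state, with no minimum between them. The two forming and breaking bonds have made 34% of their change in bond order on average at the transition state, with a synchronicity of 0.44 at the transition state. The blind forecast that the transition state would be early holds: the transition state is early.

That leaves the energies. For these, unless something else is named, barriers are counted from the reactant at its lowest located minimum and given in electronic energy, in the gas phase, at ωB97M-V/def2-TZVP//B3LYP-D3(BJ)/def2-SVP. Across the whole step the calculation reports a reaction energy of -30.4 kcal/mol between the reactant and the product, each at its lowest located minimum, in electronic energy at ωB97M-V/def2-TZVP//B3LYP-D3(BJ)/def2-SVP in the gas phase. The climb to the saddle point comes out as an 18.0 kcal/mol barrier above the reactant at its lowest located minimum, in electronic energy at ωB97M-V/def2-TZVP//B3LYP-D3(BJ)/def2-SVP in the gas phase. The blind forecast of 15.0 kcal/mol for the barrier in electronic energy above the reactant at its lowest located minimum at ωB97M-V/def2-TZVP//B3LYP-D3(BJ)/def2-SVP in the gas phase was 3.0 kcal/mol too low.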